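Let us begin with what the forecaster could see: the two drawn molecules, the list of bonds that change, and the method to be used. It saw no energy, no length, no bond order. We stand at the board with the same drawings, so let us name things as we go: partner A is `C[C-:9]=[N+:4]=[C:1](C)N`, which bears C1, N4 and C9, and partner B is `[CH3:5]O`, which bears C5 and H5.

Reading the drawing of partner A, N4 carries a formal positive charge and sits between two carbons. C9 carries the formal negative charge and a methyl group. C1 carries a methyl group and an amino group. Partner B is small: C5 bears the hydroxyl group and three hydrogens, one of them H5. On the way to `C/[C:9]([CH2:5]O)=[N:4]/[CH:1](C)N`, C5-H5 breaks, C1-H5 forms and C5-C9 forms. H5 leaves one carbon for another, and C5 ends up attached to C9.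

Now the reasoning made from that alone. The forecaster pictured H5 moving to C1 in a hydride-like way, and it reasoned that C9 would attack C5 while the hydrogen departs. The forecaster argued that the two events should be coupled through the atoms of partner A. It expected H5 to lie roughly midway between the two carbons at the transition state, somewhat closer to C5 than to C1. The forecaster judged that breaking a carbon-hydrogen bond of this kind with no metal and no acid to help should be costly. It also thought that turning the charged skeleton into a neutral imine with two new sigma bonds should release enough energy to keep the cost within reach. The amino group on C1 was expected to slow the step somewhat. On position along the path, the forecaster expected a central transition state.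

We turn to the calculation, starting with the geometry around the moving hydrogen. On the receiving side, the optimised saddle point has a C1-H5 distance of 1.29 Å at the transition state; the forecast of 1.45 Å for C1-H5 came out 0.16 Å too long. On the donating side we find a C5-H5 distance of 1.43 Å, and for this bond the forecast of 1.28 Å for C5-H5 came out 0.15 Å too short, which counts as a hit. Still, the guess that H5 would lie somewhat closer to C5 does not hold: it lies closer to C1. The third contact of the saddle point is a C5-C9 distance of 2.69 Å.

How far have the bonds come? One convention is needed here: bond orders are Wiberg bond orders in the IAO basis and charges are IAO charges, at B3LYP-D3(BJ)/def2-SVP. By that count, C1-H5 stands at 55% of its change in bond order at the transition state, and C5-H5 stands at 54% of its change in bond order. For the carbon-carbon contact, C5-C9 stands at 29% of its change in bond order. Over the set, on average the three forming and breaking bonds stand at 46% of their change in bond order. As to where the saddle point sits on the path, the blind forecast that the transition state would be central holds: the saddle point is central.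

That leaves the height of the climb, and for it we fix our terms: unless something else is named, an energy here is an electronic energy at M06-2X/def2-TZVP on geometries from B3LYP-D3(BJ)/def2-SVP in the gas phase, and a barrier is counted from the separated molecules. The computed result is a barrier of 41.2 kcal/mol in electronic energy above the separated molecules at M06-2X/def2-TZVP//B3LYP-D3(BJ)/def2-SVP in the gas phase. The blind forecast of 29.0 kcal/mol for the barrier in electronic energy above the separated molecules at M06-2X/def2-TZVP//B3LYP-D3(BJ)/def2-SVP in the gas phase came out 12.2 kcal/mol too low.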